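I start with what is drawn. The reactant is `N/[N:1]=[C:9](/O)[C:7](=O)[O:2]N`. N1 carries an amino group and is doubly bonded to C9. C9 bears a hydroxyl group and is joined to C7. C7 is a carbonyl carbon, and its other oxygen, O2, carries an amino group of its own. The product is `N[N:1]([O:2]N)[C:9](O)=[C:7]=O`. There O2 sits on N1, and C7 is left with two neighbours, its carbonyl oxygen and C9.

Now the bonds. O2-N1 forms. C7-O2 breaks. C9-N1 drops to a single bond. C7-C9 rises to a double bond. The reacting atoms N1, C9, C7 and O2 make a ring of four atoms at the transition state. The aminooxy group moves from one end of a three-atom chain to the other.

What would one expect from the structures alone? The forecaster reasoned that stretching the carbon-oxygen bond at C7 would build positive character on that carbon, and, mistakenly, that the hydroxyl oxygen on C9 would take up some of it; that oxygen sits on the middle atom of the chain and cannot share the charge by conjugation. It thought that the nitrogen on O2 would help the aminooxy group to leave. The forecaster therefore expected the breaking bond to change ahead of the forming one. The forecaster judged the product to be costly in energy, so the transition state should lie toward the product side. It expected no intermediate, since the loosened oxygen would be caught by N1 in one continuous motion, and the path should run as a single stage. The forecaster thought that a four-centre shift would give poor overlap at both ends. It held that attack of a nitrogen lone pair on oxygen would be unfavourable, and the cost of the product would come on top, so a costly climb was expected.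

Now I walk the path. I fix my conventions: energies are given in electronic energy at B3LYP-D3(BJ)/def2-SVP in the gas phase, unless something else is named, and a barrier is counted from the minimum at the reactant end of the path. Also, the bond orders are of Wiberg's kind, in the IAO basis and the charges are IAO charges.

I go to the top of the path and look at both bonds to O2. The calculation gives this much: 67% into the stretch of the path in which the bonds change, the electronic energy at B3LYP-D3(BJ)/def2-SVP in the gas phase stands at 68.1 kcal/mol above the minimum at the reactant end of the path; O2-N1 is 1.95 Å long (bond order 0.41), C7-O2 is 1.85 Å long (0.37). O2 is held by both partners there.

Where does this top lie among the bond changes? On the position, the blind forecast that the transition state would be late does not hold: judged by how far the bond changes have come, the transition state is central.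

Which bond moves ahead of the other? On the sequence, the forecast that C7-O2 would change before O2-N1 along the path has the numbers leaning in its favour: the bond orders at the top put C7-O2 ahead, though not by enough on every measure for a firm call.

Next I look at the end of the stretch, where O2 has finished its move. By the calculation, 100% into the stretch of the path in which the bonds change, the electronic energy at B3LYP-D3(BJ)/def2-SVP in the gas phase stands at 66.3 kcal/mol above the minimum at the reactant end of the path; O2-N1 is 1.54 Å long (bond order 0.80), C7-O2 is 2.45 Å long (0.04).

How does the path run as a whole? On its shape, the blind forecast that the path would run in one stage does not hold: the path runs in two stages through a single transition state, with no minimum between them.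

Now the height. The calculation gives a barrier of 68.1 kcal/mol in electronic energy above the minimum at the reactant end of the path at B3LYP-D3(BJ)/def2-SVP in the gas phase. On the same geometries, the second method gives a barrier of 70.9 kcal/mol in electronic energy above the minimum at the reactant end of the path at ωB97M-V/def2-TZVP//B3LYP-D3(BJ)/def2-SVP in the gas phase.

One guess is left to settle. On the height, the blind forecast of 50.0 kcal/mol for the barrier in electronic energy above the minimum at the reactant end of the path at B3LYP-D3(BJ)/def2-SVP in the gas phase came out 18.1 kcal/mol too low.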